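Question: in `N#C[C:4]1=[CH:3][CH:5]=[CH:2]C1.FC(F)(F)[CH:1]=[O:7]>>N#C[C@:4]12C[C@H:2]([CH:5]=[CH:3]1)[C@H:1](C(F)(F)F)[O:7]2`, which bonds change between which atoms, how far is the barrier of this step corrected, and what margin serves on a further step of its class?

The step drawn here, read from left to right, is a hetero-Diels-Alder reaction of a diene with a heterodienophile.

The bonds change in a ring of six reacting atoms at the saddle point, running C1, O7, C4, C3, C5, C2. Its shape is endo, with the trifluoromethyl group as the reference group. The diene is a cyclopentadiene bearing a cyano group on C4. Its double bonds are C3-C4 and C2-C5, the single bond C3-C5 links them, and a methylene group closes the five-membered carbon ring between C2 and C4. The heterodienophile is trifluoroacetaldehyde, whose carbonyl bond is C1-O7, with hydrogen and the trifluoromethyl group on C1. Two bonds form: C2-C1 links a diene terminus to the carbonyl carbon, and C4-O7 links the cyano-bearing terminus to the carbonyl oxygen. C1-O7, C3-C4 and C2-C5 each drop to a single bond, and C3-C5 rises to a double bond. New in the product is a bridged bicycle: the methylene carbon is the one-atom bridge between C2 and C4, and C1 with O7 makes a two-atom bridge beside the one of C3 and C5. C4 now bears O7 and the cyano group, and C2 bears C1.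

In this class two molecules meet at the saddle point; its barriers here are measured from the separated molecules, at B3LYP-D3(BJ)/def2-SVP, on that level's own geometries and harmonic frequencies, each gas ideal at 1 atm, 298.15 K. To reach a free energy of activation the electronic barrier is corrected for zero-point energy, for thermal enthalpy and, through minus the temperature times its change, for entropy. The electronic barrier of this step, 11.6 kcal/mol, becomes 27.5 kcal/mol in free energy: the correction amounts to +15.9 kcal/mol. +14.8 kcal/mol is the entropy term by itself: where two molecules moved and turned freely, one unit does so at the saddle point, and the rest has become vibration. 630 steps counted for the class: a median correction of +15.1 kcal/mol, four in five between +14.2 kcal/mol and +15.9 kcal/mol; this step's correction lies at the upper end of that range. On a further step of the class add 15.1 kcal/mol to the electronic barrier and keep a margin of 0.9 kcal/mol: that held in at least four of five counted steps. Here: 11.6 kcal/mol plus 15.1 kcal/mol makes 26.7 kcal/mol, against 27.5 kcal/mol computed: 0.8 kcal/mol apart, inside the margin.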